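`COc1ccc([C:1]2=[CH:2][S:3][C@@H:9]2C)cc1>>COc1ccc(/[C:1]([CH:2]=[S:3])=[CH:9]\C)cc1`

`CCOC(=O)[C:1]1=[CH:2][S:3][C@@H:9]1C>>CCOC(=O)/[C:1]([CH:2]=[S:3])=[CH:9]\C`

The two reactions drawn here belong to one class: read from left to right, each is a four-electron ring opening of a 2H-thiete.

The same ring reacts in the 4-methoxyphenyl member and in the ethoxycarbonyl member: four atoms, C1, C2, S3 and C9, with a double bond between C1 and C2. S3 links C2, which carries one hydrogen, to C9, a saturated stereogenic carbon that carries one hydrogen and a methyl group. In each reaction one bond breaks, S3-C9, and the ring opens to a chain. As drawn, S3-C2 rises to a double bond, C1-C9 rises to a double bond, and C2-C1 drops to a single bond. The one group that differs stands on C1. In the 4-methoxyphenyl member it is a benzene ring with a methoxy group para to C1; in the ethoxycarbonyl member it is an ester group, attached to C1 through its carbonyl carbon and bearing an ethoxy group. C1 is bonded directly to C9, so the group sits next to the breaking bond, on an atom whose two ring bonds both change order. Each product is an open-chain thioaldehyde: C2 carries hydrogen and the double bond to S3, and C1 carries the group and the double bond to C9, which bears the methyl group.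

All barriers here are electronic energies in the gas phase; the energies at both levels rest on the geometries optimised at B3LYP-D3(BJ)/def2-SVP; for either member a barrier is the height above the reactant at its lowest located minimum; gaps of 1.0 kcal/mol or less are left uncalled.

At B3LYP/def2-SVP, the 4-methoxyphenyl member has a barrier of 22.5 kcal/mol and the ethoxycarbonyl member one of 20.4 kcal/mol: the two lie 2.1 kcal/mol apart, and the ethoxycarbonyl member has the lower barrier.

The 4-methoxyphenyl member's barrier stands at 22.3 kcal/mol and the ethoxycarbonyl member's at 20.2 kcal/mol at B3LYP-D3(BJ)/def2-SVP, a gap of 2.1 kcal/mol with the ethoxycarbonyl member as the lower.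

The barriers move by -0.2 kcal/mol for the 4-methoxyphenyl member and by -0.2 kcal/mol for the ethoxycarbonyl member between B3LYP/def2-SVP and B3LYP-D3(BJ)/def2-SVP: taken as the ethoxycarbonyl member's barrier less the 4-methoxyphenyl member's, the gap is -2.1 kcal/mol before the change and after, the same to the tenth.

Among 114 counted pairs that 91 reactions of the class form, a barrier's move has a median size of 0.4 kcal/mol, a gap's move one of 0.1 kcal/mol, and eight of ten gaps move by no more than 0.4 kcal/mol; counted over the 71 pairs whose gap is called at B3LYP/def2-SVP: the same order at B3LYP-D3(BJ)/def2-SVP in 70, the other order in none, too close to call in 1; this pair is among those counted.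

For a further pair of this class, take the gap at B3LYP/def2-SVP as the estimate of the gap at B3LYP-D3(BJ)/def2-SVP, usually to within 0.4 kcal/mol; a single barrier is another matter: its median move, 0.4 kcal/mol, is at least twice the gap's, 0.1 kcal/mol; the 0.4 kcal/mol comes from the spread of the gaps' moves and says nothing of the error of either level.

The gap of this pair moves by 0.0 kcal/mol, which lies within the 0.4 kcal/mol that covers eight cases of ten; the pair's order holds: the ethoxycarbonyl member has the lower barrier at B3LYP/def2-SVP and at B3LYP-D3(BJ)/def2-SVP.

How often such an estimate holds was counted on some computed cases of the class; for further cases it may hold less often.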